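The reaction as drawn is `CC(=O)[N-:5][N+:1](C)=[CH2:7].C=CC[CH:2]=[CH2:9]>>C=CC[C@H:2]1[CH2:7][N:1](C)[N:5](C(C)=O)[CH2:9]1`. The step drawn here, read from left to right, is a 1,3-dipolar cycloaddition of an azomethine imine to an alkene. In the dipole `[CH2:7]=[N+:1](C)[N-:5]C(C)=O`, N5 carries the formal negative charge and an acetyl group, while its neighbour N1 carries the formal positive charge and a methyl group. N1 is double-bonded to C7, a methylene end. The alkene `C=CC[CH:2]=[CH2:9]` has two carbon-carbon double bonds, and the one that reacts lies between C2 and C9. C2 bears one hydrogen and an allyl group, and C9 is a methylene end. Two bonds form, each joining an end of the dipole to an end of that double bond: C7-C2 between two carbons, and N5-C9 between nitrogen and carbon. C7-N1 drops to a single bond, and C2-C9 drops to a single bond. The product `C=CC[C@H:2]1[CH2:7][N:1](C)[N:5](C(C)=O)[CH2:9]1` contains a new five-membered ring, with neutral N5 bearing the acetyl group, neutral N1 bearing the methyl group, and C2, now a stereocentre, bearing the allyl group. On geometries from B3LYP-D3(BJ)/def2-SVP throughout: electronic energies in the gas phase, with barriers from the separated molecules. From B3LYP-D3(BJ)/def2-SVP to B3LYP-D3(BJ)/def2-TZVP this step's barrier goes from 7.5 kcal/mol to 11.2 kcal/mol: by +3.7 kcal/mol. Of its class 97 steps are computed alike: for them that move has a median of +4.2 kcal/mol, and eight of ten lie between +3.5 kcal/mol and +5.0 kcal/mol: this step lies inside that span. For a next step of this class computed alike: add the class's median to the barrier at B3LYP-D3(BJ)/def2-SVP and allow for 0.8 kcal/mol: in eight of ten or more of these steps the sum lay that near the barrier at B3LYP-D3(BJ)/def2-TZVP. With nothing added this step's barriers at B3LYP-D3(BJ)/def2-SVP and at B3LYP-D3(BJ)/def2-TZVP lie 3.7 kcal/mol apart; the sum with the median, 11.7 kcal/mol, is 0.5 kcal/mol off, within the allowance. This step is itself among the 97 steps counted.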